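`N#CC[C:1]1=[CH:7][C@H:5](c2ccccc2)[S:6](=O)(=O)[CH2:8]1>>N#CC[C:1](/[CH:7]=[CH:5]/c1ccccc1)=[CH2:8].O=[S:6]=O`

`COC(=O)O[C:1]1=[CH:7][C@H:5](c2ccccc2)[S:6](=O)(=O)[CH2:8]1>>COC(=O)O[C:1](/[CH:7]=[CH:5]/c1ccccc1)=[CH2:8].O=[S:6]=O`

Each of the two reactions drawn here, read from left to right, is a cheletropic loss of sulfur dioxide from a 3-sulfolene to a diene.

The single change between the two structures is the group on C1: the cyanomethyl member carries a methylene carbon bearing a cyano group there, and the methoxycarbonyloxy member carries an oxygen atom bonded to a carbonyl carbon that bears a methoxy group. The rest of the drawing is common to both. Each reactant contains a five-membered ring of one sulfur atom and four carbon atoms. Going round it, C1 is double-bonded to C7, C7 is joined to C5, C5 to S6, S6 to C8, and C8 back to C1. S6 carries two oxygen atoms, and C5 is a stereocentre bearing a phenyl group and a hydrogen.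

In both reactions C5-S6 and C8-S6 break, and S6 departs with its two oxygen atoms as sulfur dioxide. No bond forms between atoms that were previously unconnected. In the drawn products C5-C7 rises to a double bond, C1-C8 rises to a double bond, and C7-C1 drops to a single bond. The stereocentre at C5 is lost.

The changed group sits on C1, which keeps all its neighbours. C1 stands next to C8, one of the two carbon atoms that lose their bond to S6. The organic product of each member is an open-chain diene: C8 is a methylene end, C1 retains the group, and C5 bears the phenyl group, with the C5-C7 double bond drawn trans.

Electronic energy and the level B3LYP-D3(BJ)/def2-SVP apply to every barrier here; at 1.0 kcal/mol or less a gap counts as too close to call; either member's barrier starts from the reactant at its lowest located minimum; the energies in both media rest on the geometries optimised in the gas phase. In the gas phase the calculation gives 15.5 kcal/mol for the cyanomethyl member and 15.5 kcal/mol for the methoxycarbonyloxy member, alike to the tenth and so too close to call. In a conductor-like polarizable continuum model of acetonitrile one finds a barrier of 16.4 kcal/mol for the cyanomethyl member and of 15.2 kcal/mol for the methoxycarbonyloxy member: the methoxycarbonyloxy member has the lower barrier, by 1.2 kcal/mol. Going from the gas phase to the conductor-like model of acetonitrile, the barrier of the cyanomethyl member moves by +0.9 kcal/mol, that of the methoxycarbonyloxy member by -0.3 kcal/mol; the gap between the two, counted as the methoxycarbonyloxy member's barrier less the cyanomethyl member's, changes from 0.0 kcal/mol to -1.2 kcal/mol, by 1.2 kcal/mol. Among 397 counted pairs that 293 reactions of the class form, by size, the median move is 0.9 kcal/mol for a barrier and 0.7 kcal/mol for a gap, and eight gaps of ten move by 1.5 kcal/mol or less; of the 225 pairs whose gap is called in the gas phase, the order in the conductor-like model of acetonitrile is the same in 173, the reverse in 1 and too close to call in 51; this pair is one of those counted. Where a further pair of the class comes in, the gap in the gas phase stands for the gap in the conductor-like model of acetonitrile, give or take 1.5 kcal/mol in eight cases of ten; the barriers themselves move somewhat further: 0.9 kcal/mol in the median against 0.7 kcal/mol, less than twice as far; what is counted is what the change of medium does to a pair's gap, not the error of the continuum model. This pair's gap moves by 1.2 kcal/mol, within the allowance of 1.5 kcal/mol; in the gas phase the two are too close to call; in the conductor-like model of acetonitrile the methoxycarbonyloxy member has the lower barrier.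

How often such an estimate holds was counted on some computed cases of the class; for further cases it may hold less often.

With the geometries unchanged, a better level, ωB97M-V/def2-TZVP, gives gas-phase barriers of 29.1 kcal/mol for the cyanomethyl member and 29.2 kcal/mol for the methoxycarbonyloxy member.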